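Which bonds have to be made and broken in `C[C:4]1(C)[CH:8]=[C:1](c2cccc([N+](=O)[O-])c2)[CH:3]=[CH:2][S:6]1>>C[C:4](C)=[CH:8]/[C:1](c1cccc([N+](=O)[O-])c1)=[CH:3]\[CH:2]=[S:6]`, and what barrier does this step have?

As drawn, from left to right, this step is a six-electron ring opening of a 2H-thiopyran, in which the bond from sulfur to the saturated ring carbon breaks, to an open-chain thiocarbonyl compound with a cis middle double bond.

S6-C4 is the one bond that has to break, and no pair of atoms that is unbonded in the reactant becomes bonded. The reactant is a six-membered ring of one sulfur and five carbons, read round from S6 as C2, C3, C1, C8 and C4. C4 carries two methyl groups and is bonded to S6 and C8. The ring has two double bonds, C3-C2 and C8-C1, joined through the single bond C1-C3. C1 bears a phenyl ring, and that ring has a nitro group meta to its point of attachment. C8, C3 and C2 each carry one hydrogen. S6 has two single bonds, to C2 and C4, and no hydrogen. Along the chain of atoms that S6-C4 held in a ring, C4-C8 rises to a double bond, C8-C1 drops to a single bond, C1-C3 rises to a double bond, C3-C2 drops to a single bond and S6-C2 rises to a double bond. In the open-chain product, S6 is bonded to C2 alone, as the sulfur of the thiocarbonyl end, and C4, with its two methyl groups, stands at the other end of the chain.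

Measured from the reactant at its lowest located minimum, the two barriers share one level, B3LYP-D3(BJ)/def2-SVP in the gas phase, which also gave geometries and harmonic frequencies; in this class one molecule passes through the saddle point. Zero-point energy is what a molecule's vibrations keep at absolute zero; a barrier takes in its change from starting point to saddle point. This step's barrier: 21.7 kcal/mol in electronic energy, 20.4 kcal/mol with zero-point energy; the correction is -1.3 kcal/mol. In the 53 steps counted for this class the median correction is -1.4 kcal/mol, four in five from -1.5 kcal/mol to -1.2 kcal/mol; this step's correction lies inside that range. The rule to carry over: electronic barrier less 1.4 kcal/mol gives the barrier with zero-point energy, within 0.2 kcal/mol for at least four in five counted steps. 21.7 kcal/mol less 1.4 kcal/mol leaves 20.3 kcal/mol; computed: 20.4 kcal/mol; the gap, 0.1 kcal/mol, lies inside the margin. B3LYP-D3(BJ)/def2-SVP puts this step's electronic barrier too low: on the same geometries ωB97M-V/def2-TZVP gives 30.1 kcal/mol.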